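`C[C@H:1]1[CH:7]=[C:4](c2ccccc2)[CH2:5][N:9]=[N:8]1`

C1 carries a methyl group and one hydrogen, C4 carries a phenyl group, C7 has one hydrogen and C5 has two, as drawn in `C[C@H:1]1[CH:7]=[C:4](c2ccccc2)[CH2:5][N:9]=[N:8]1>>C/[CH:1]=[CH:7]/[C:4](c1ccccc1)=[CH2:5].[N:9]#[N:8]`.

The step drawn here, read from left to right, is a retro-Diels-Alder loss of dinitrogen from a 3,6-dihydropyridazine to a diene.

The reactant `C[C@H:1]1[CH:7]=[C:4](c2ccccc2)[CH2:5][N:9]=[N:8]1` has six ring atoms, in the order C1, C7, C4, C5, N9, N8, and the ring closes from N8 back to C1. Two double bonds stand in that ring: C7-C4 between two carbons and N9-N8 between the two nitrogens. Neither nitrogen carries a hydrogen or a substituent. C1 and C5 are the two saturated ring carbons, and each is bonded to one nitrogen: C1 to N8, C5 to N9. C1 is a stereocentre and C5 is a methylene group. The methyl group therefore stands on the carbon bonded to N8. The phenyl group stands on a carbon of the ring double bond, and that carbon, C4, is bonded to the methylene carbon C5. C7 links C1 to C4.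

Now the changes, read from the two sides of the arrow. C1-N8 breaks. C5-N9 breaks. These are the two bonds that break, and no bond forms between atoms that start out unbonded. C7-C4 drops to a single bond. C1-C7 rises to a double bond. C4-C5 rises to a double bond. N9-N8 becomes a triple bond. All six ring bonds are on that list of changes.

Two molecules come out: dinitrogen `N#N` and the open-chain diene `C/[CH:1]=[CH:7]/[C:4](c1ccccc1)=[CH2:5]`. New in the diene are the double bond at C1-C7, drawn E, with the methyl group on C1, and the terminal methylene at C4-C5, with the phenyl group on C4. C1 is a stereocentre no longer.

Counted from the reactant at its lowest located minimum; in this class one molecule passes through the saddle point; all at B3LYP-D3(BJ)/def2-SVP, geometries and harmonic frequencies too, as an ideal gas at 298.15 K and 1 atm.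

A Gibbs free energy of activation adds to the electronic barrier the changes in zero-point energy, thermal enthalpy and, times minus the temperature, entropy.

9.1 kcal/mol in electronic energy, 7.1 kcal/mol in free energy: a correction of -2.0 kcal/mol.

The entropy term alone comes to -0.5 kcal/mol: a single molecule keeps its translation and nearly all its rotation on the way to the saddle point.

Over 337 counted reactions of the class: a median of -1.9 kcal/mol, -2.3 kcal/mol to -1.3 kcal/mol for four in five; here it lies inside that range.

What to try on a further reaction of the class: take off 1.9 kcal/mol, allow a margin of 0.6 kcal/mol; at least four cases in five stayed inside that.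

9.1 kcal/mol less 1.9 kcal/mol leaves 7.2 kcal/mol; computed: 7.1 kcal/mol; the gap, 0.1 kcal/mol, lies inside the margin.

How often such an estimate holds was counted on some computed cases of the class; for further cases it may hold less often.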